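`C[C:9](C#N)=[CH2:4].FC(F)(F)[C:5](=[O:2])[O:1][OH:8]>>C[C@@:9]1(C#N)[CH2:4][O:8]1.FC(F)(F)[C:5]([OH:2])=[O:1]`

`C[C:9](C#N)=[CH2:4].C[C:5](=[O:2])[O:1][OH:8]>>C[C@@:9]1(C#N)[CH2:4][O:8]1.C[C:5]([OH:2])=[O:1]`

Taken from left to right as drawn, the one reaction is an epoxidation of an alkene by a peracid (the Prilezhaev reaction) and so is the other.

The trifluoromethyl member carries a trifluoromethyl group on C5 and the methyl member carries a methyl group there: that is the single change between the two reactions. On the left-hand side of each stand two molecules. One is the alkene, with its double bond between C4 and C9 and a cyano group on C9. The other is the peracid, whose C5 bears O2 as a carbonyl oxygen and also O1, and O1 is joined through O8 to H8. On the right-hand side of each stand the epoxide, a ring of C4, C9 and O8, and the carboxylic acid, with the former H8 on O2. The new bonds are C4-O8, C9-O8 and H8-O2. The bonds O8-H8 and O8-O1 are gone. C4-C9 drops to a single bond, C5-O2 drops to a single bond, and O1-C5 rises to a double bond. The changed group sits on C5 on both sides, in the peracid on the left and in the acid on the right. C5 is itself an atom whose bonds change, and the group is not attached to O1, O2, O8, C4 or C9. The epoxide is the same molecule in both members and does not carry the group.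

Lower means more negative or less positive, and a lower member is named only where the two differ by more than 1.0 kcal/mol; neither the level nor the medium changes: each number is a reaction energy at B3LYP-D3(BJ)/def2-SVP in the gas phase; for both members the reaction energy is taken between the separate, relaxed molecules of the two sides, right-hand side less left-hand side; the same structures, optimised at B3LYP-D3(BJ)/def2-SVP, are used for both kinds of energy, and the harmonic frequencies come from that level; the zero-point-corrected energy of a molecule is its electronic energy together with what its harmonic vibrations hold at absolute zero.

In electronic energy the reaction energy of the trifluoromethyl member is -47.2 kcal/mol and that of the methyl member -43.7 kcal/mol: the trifluoromethyl member is lower in reaction energy by 3.5 kcal/mol.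

The reaction energies in the zero-point-corrected energy are -45.9 kcal/mol (the trifluoromethyl member) and -42.5 kcal/mol (the methyl member): a difference of 3.4 kcal/mol, and the trifluoromethyl member lies lower.

The difference, the methyl member's reaction energy less the trifluoromethyl member's, is itself a reaction energy: that of a formal exchange, the methyl member's reaction run forwards and the trifluoromethyl member's run backwards.

The trifluoromethyl member's reaction energy shifts by +1.3 kcal/mol between electronic energy and the zero-point-corrected energy; the methyl member's shifts by +1.2 kcal/mol; the difference was +3.5 kcal/mol and becomes +3.4 kcal/mol: a change of 0.1 kcal/mol.

For this class the count runs over 570 pairs, which draw on 412 reactions: a reaction energy shifts by 1.5 kcal/mol in the median, a difference by 0.1 kcal/mol (sizes only); eight in ten differences change by 0.2 kcal/mol at most; of 314 pairs with a lower member in electronic energy, that member is still the lower in the zero-point-corrected energy in 288, the other one in none, and the call is too close in 26; this pair was itself counted.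

For one more pair from the class, no correction is applied: the difference in electronic energy is taken over in the zero-point-corrected energy, and eight times out of ten that misses by 0.2 kcal/mol or less; the lower member stays the lower in 288 of 314 pairs that can be ranked; the 0.1 kcal/mol of a difference compares with 1.5 kcal/mol for a reaction energy on its own: at least double; the counts compare one setting with the other and give no verdict on the harmonic treatment.

In this pair the difference changes by 0.1 kcal/mol, within the rule's 0.2 kcal/mol; in electronic energy as in the zero-point-corrected energy, the lower reaction energy belongs to the trifluoromethyl member.

How often such an estimate holds was counted on some computed cases of the class; for further cases it may hold less often.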